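Let us put the two molecules on the board: `O=[C:8]=[CH:4]Cl.COCC[CH:7]=[O:6]>>COCC[C@@H:7]1[C@H:4](Cl)[C:8](=O)[O:6]1`. C4 carries the chlorine and one hydrogen, and it is double-bonded to C8. C8 also holds a doubly bonded oxygen. On the other side, C7 carries one hydrogen and a chain with an ether oxygen in it, and it is double-bonded to O6. C4-C7 forms and C8-O6 forms. C4-C8 drops to a single bond, and C7-O6 drops to a single bond. The product is drawn as a four-membered ring.

The step drawn here, read from left to right, is a [2+2] cycloaddition of a ketene with a carbonyl compound to a beta-lactone.

What would we expect from these structures alone? The forecaster reasoned that O6 would attack C8 as only a modest nucleophile, with no Lewis acid present. It reasoned that closing a four-membered ring would add to the cost, and that losing the cumulated stabilization of the ketene would add to it too, but this last premise is mistaken, since cumulated double bonds make a ketene reactive rather than stable. For the overall energy, the forecaster reasoned that two pi bonds would be traded for two sigma bonds. A strong ester-type carbonyl should form as well. The new four-membered ring should offset part of that gain, but the step should still run clearly downhill.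

Before any number, we fix one convention: barriers are counted from the separated molecules; unless something else is named they are given in electronic energy, in the gas phase, at ωB97M-V/def2-TZVP//B3LYP-D3(BJ)/def2-SVP. For this step the calculation gives a barrier in electronic energy above the separated molecules at ωB97M-V/def2-TZVP//B3LYP-D3(BJ)/def2-SVP in the gas phase that comes to 23.4 kcal/mol. The blind forecast of 26.0 kcal/mol for the barrier in electronic energy above the separated molecules at ωB97M-V/def2-TZVP//B3LYP-D3(BJ)/def2-SVP in the gas phase was 2.6 kcal/mol too high.

Now we walk through the kinds of energy. The first stop is a barrier in electronic energy with zero-point energy above the separated molecules at ωB97M-V/def2-TZVP//B3LYP-D3(BJ)/def2-SVP in the gas phase that comes to 25.3 kcal/mol. Next comes a barrier in enthalpy above the separated molecules at ωB97M-V/def2-TZVP//B3LYP-D3(BJ)/def2-SVP in the gas phase that comes to 24.3 kcal/mol. The free energy of activation is the free energy of the saddle point minus that of the separated molecules, for a chosen temperature and standard state. Our first figure of that kind is a barrier in free energy (harmonic, 1 atm) above the separated molecules at ωB97M-V/def2-TZVP//B3LYP-D3(BJ)/def2-SVP in the gas phase that comes to 38.6 kcal/mol. Treating the low modes differently brings us to a barrier in free energy (low modes after Grimme, 1 atm) above the separated molecules at ωB97M-V/def2-TZVP//B3LYP-D3(BJ)/def2-SVP in the gas phase that comes to 39.1 kcal/mol. Changing the standard state gives a barrier in free energy (harmonic, 1 M) above the separated molecules at ωB97M-V/def2-TZVP//B3LYP-D3(BJ)/def2-SVP in the gas phase that comes to 36.7 kcal/mol. With both choices made, we write down a barrier in free energy (low modes after Grimme, 1 M) above the separated molecules at ωB97M-V/def2-TZVP//B3LYP-D3(BJ)/def2-SVP in the gas phase that comes to 37.2 kcal/mol.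

Now we leave the geometries alone and change the method. Keeping the structures of the saddle point and of the minima on both sides as B3LYP-D3(BJ)/def2-SVP gave them, the barrier in electronic energy above the separated molecules in the gas phase is 17.1 kcal/mol at B3LYP-D3(BJ)/def2-SVP, 23.5 kcal/mol at M06-2X/6-311+G(d,p), 23.8 kcal/mol at M06-2X/def2-TZVP, 17.9 kcal/mol at PBE0-D3(BJ)/def2-TZVP and 23.4 kcal/mol at ωB97M-V/def2-TZVP. We take the shifts one at a time. In the first comparison, in electronic energy in the gas phase, the change from B3LYP-D3(BJ)/def2-SVP to M06-2X/6-311+G(d,p)//B3LYP-D3(BJ)/def2-SVP raises the barrier, counted from the separated molecules, by 6.4 kcal/mol. In the second, in electronic energy in the gas phase, the change from B3LYP-D3(BJ)/def2-SVP to M06-2X/def2-TZVP//B3LYP-D3(BJ)/def2-SVP raises the barrier, counted from the separated molecules, by 6.7 kcal/mol. In the third, in electronic energy in the gas phase, the change from B3LYP-D3(BJ)/def2-SVP to PBE0-D3(BJ)/def2-TZVP//B3LYP-D3(BJ)/def2-SVP moves the barrier, counted from the separated molecules, by 0.8 kcal/mol, which counts as about the same.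

Where does the step lead? The path carries a -30.8 kcal/mol reaction energy in electronic energy between the minima at the two ends of the path at B3LYP-D3(BJ)/def2-SVP in the gas phase. It also shows a -33.2 kcal/mol reaction energy in electronic energy between the minima at the two ends of the path at ωB97M-V/def2-TZVP//B3LYP-D3(BJ)/def2-SVP in the gas phase. The step has a -39.3 kcal/mol reaction energy in electronic energy between the separate, relaxed molecules of the two sides at ωB97M-V/def2-TZVP//B3LYP-D3(BJ)/def2-SVP in the gas phase. The blind forecast of -21.0 kcal/mol for the reaction energy in electronic energy between the separate, relaxed molecules of the two sides at ωB97M-V/def2-TZVP//B3LYP-D3(BJ)/def2-SVP in the gas phase was 18.3 kcal/mol too high.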